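Two bonds have to be made and two broken in `[O:6]=[CH2:3].CC(C)[N:4]([NH2:8])[CH3:7]>>[OH:6][CH2:3][CH3:7].[H]/[N:8]=[N:4]/C(C)C`: C3-C7 and O6-H8 form, and N4-C7 and N8-H8 break. The reactants are the carbonyl compound `[CH2:3]=[O:6]`, in which C3 bears two hydrogens and a double bond to O6, and the hydrazine `CC(C)[N:4]([CH3:7])[NH2:8]`, in which N4 carries the methyl carbon C7 and an isopropyl group, and N8 carries H8 and a second hydrogen. Read across the arrow, C7 leaves N4 and ends up on C3, and H8 leaves N8 and ends up on O6. C7 changes partner from a nitrogen to a carbon, and H8 changes partner from a nitrogen to an oxygen. The products are `[CH3:7][CH2:3][OH:6]`, in which C3 bears C7 and O6 bears the former H8, and `[H]/[N:8]=[N:4]/C(C)C`, in which N4 keeps its isopropyl group and N8 keeps its remaining hydrogen. Two further bonds change their order in the drawn structures: N4-N8 rises to a double bond, and C3-O6 drops to a single bond. At the transition state the reacting atoms C3, O6, H8, N8, N4 and C7 form a ring of six atoms.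

Several things are open. How high is the barrier to this exchange? Where on the path does the transition state lie? Which of the four bonds has come furthest there? And do the bonds change together or one after the other?

Following the path needs two conventions. Unless something else is named, an energy here is an electronic energy at B3LYP-D3(BJ)/def2-SVP in the gas phase, and a barrier is counted from the complex of the two partners. For the progress of each bond, bond orders are Wiberg bond orders in the IAO basis.

Two distances describe the transfer of C7, namely C3-C7 and N4-C7, and two describe the transfer of H8, namely O6-H8 and N8-H8. Those four distances and their bond orders are what to look at on the climb: at 26% of the stretch of the path in which the bonds change the electronic energy at B3LYP-D3(BJ)/def2-SVP in the gas phase is 57.3 kcal/mol above the complex of the two partners, with C3-C7 at 2.48 Å (bond order 0.10), O6-H8 at 1.74 Å (0.07), N4-C7 at 2.01 Å (0.73), N8-H8 at 1.03 Å (0.83).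

The next place to look is the top of the climb. The saddle point stands at a barrier in electronic energy above the complex of the two partners at B3LYP-D3(BJ)/def2-SVP in the gas phase that comes to 69.4 kcal/mol, and beside it comes a barrier in electronic energy above the complex of the two partners at ωB97M-V/def2-TZVP//B3LYP-D3(BJ)/def2-SVP in the gas phase that comes to 78.5 kcal/mol. The transition state lies at 56% of the stretch of the path in which the bonds change, and judged by how far the bond changes have come, the transition state is early. Which bond has come furthest at this saddle point? N4-C7 is further along than C3-C7 at the transition state, and C3-C7 is further along than O6-H8 at the transition state. For the hydrogen in transit, N8-H8 and O6-H8 are about equally far along at the transition state.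

Beyond the saddle point the same four distances are the ones to read once again. At 76% of the stretch of the path in which the bonds change the electronic energy at B3LYP-D3(BJ)/def2-SVP in the gas phase is 51.2 kcal/mol above the complex of the two partners, with C3-C7 at 1.99 Å (bond order 0.86), O6-H8 at 1.00 Å (0.64), N4-C7 at 2.45 Å (0.07), N8-H8 at 1.45 Å (0.24). At 76% of that stretch the path is not yet at its end: the energy there lies 56.6 kcal/mol above the minimum at the product end of the path. The calculation gives a reaction energy of -5.4 kcal/mol in electronic energy between the minima at the two ends of the path at B3LYP-D3(BJ)/def2-SVP in the gas phase.

What, then, is the sequence of the bond changes along the path? In the calculation, along the path the bonds change in one stage. Along the path O6-H8 lags behind N4-C7, and along the path N8-H8 lags behind N4-C7. For the carbon in transit, N4-C7 is half changed at 46% of the stretch of the path in which the bonds change, and C3-C7 is half changed at 59% of that stretch. For the hydrogen in transit, N8-H8 is half changed at 68% of that stretch, and O6-H8 is half changed at 68% of that stretch.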